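What happens to the boron in this step, and how high is the barrier?

Let us take it slowly, and begin with the drawing: `CCC/[CH:3]=[CH:5]/[CH2:7][B:4](F)F>>CCC[C@H:3]([CH:5]=[CH2:7])[B:4](F)F`. On the left, B4 carries two fluorine atoms and sits on the methylene carbon C7. C7 is joined to C5, C5 is double-bonded to C3, and C3 bears the propyl chain. On the right, B4 sits on C3 next to the propyl chain, and the double bond stands between C5 and C7. So B4-C3 forms and B4-C7 breaks, while C7-C5 rises to a double bond and C5-C3 drops to a single bond. As drawn, from left to right, this step is a 1,3-borotropic shift of an allylboron compound.

Before any number, here is what one would expect from the structures alone. The forecaster reasoned that the empty p orbital of the three-coordinate boron could reach the pi system while the bond to C7 still stood. The forecaster concluded that one cyclic transition state should carry the boron across, with no intermediate to stop in. The forecaster argued that the lone pairs of the fluorine atoms would weaken boron as a Lewis acid. The forecaster judged that the terminal alkene and the secondary carbon on boron would put the product uphill of the reactant; it reasoned that the transition state should therefore be late. The forecaster thought that the two boron-carbon bonds would change together in the bridged arrangement. The forecaster judged the height of the barrier from three things: the weak Lewis acid, the uphill product and the cyclic geometry.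

Now to the calculation. In what follows, the level is B3LYP-D3(BJ)/def2-SVP in the gas phase, the energies are given in electronic energy and a barrier is counted from the minimum at the reactant end of the path, unless something else is named. The bond orders are of Wiberg's kind, in the IAO basis and the charges are IAO charges.

For B4 and its two carbons, at 49% of the stretch of the path in which the bonds change, the electronic energy at B3LYP-D3(BJ)/def2-SVP in the gas phase is 27.3 kcal/mol above the minimum at the reactant end of the path, with B4-C3 at 2.00 Å (bond order 0.34), B4-C7 at 1.68 Å (0.75).

Where does the transition state lie? The transition state lies at 61% of the stretch of the path in which the bonds change. The blind forecast that the transition state would be late does not hold: judged by how far the bond changes have come at the transition state, 52% on average (under 40% early, over 60% late), the transition state is central; the per cent of the stretch says where it lies on the way, which is another measure.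

Do the two boron-carbon bonds change together or one after the other? B4-C3 has made half of its change by 58% of the stretch of the path in which the bonds change, and B4-C7 has made half of its change by 63% of that stretch. The blind forecast that the two bonds would change together along the path is left without a verdict here. The forecast that the path would run in one stage holds: along the path the bonds change in one stage.

Stay with B4 and its two carbons: at 74% of the stretch of the path in which the bonds change, the electronic energy at B3LYP-D3(BJ)/def2-SVP in the gas phase is 27.2 kcal/mol above the minimum at the reactant end of the path, with B4-C3 at 1.66 Å (bond order 0.75), B4-C7 at 2.06 Å (0.32). The point at 74% of that stretch is not the path's end: its energy stands 24.3 kcal/mol above the minimum at the product end of the path. The calculation finds a reaction energy that comes to 2.9 kcal/mol between the minima at the two ends of the path, in electronic energy at B3LYP-D3(BJ)/def2-SVP in the gas phase.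

How high is the barrier, then? The calculation gives a 31.3 kcal/mol barrier above the minimum at the reactant end of the path, in electronic energy at ωB97M-V/def2-TZVP//B3LYP-D3(BJ)/def2-SVP in the gas phase. Beside it stands a 31.8 kcal/mol barrier above the minimum at the reactant end of the path, in electronic energy at B3LYP-D3(BJ)/def2-SVP in the gas phase. The blind forecast of 22.0 kcal/mol for the barrier in electronic energy above the minimum at the reactant end of the path at B3LYP-D3(BJ)/def2-SVP in the gas phase turned out 9.8 kcal/mol too low.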